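How far along its path does the saddle point of this step lie, and where does that stand among other steps of its kind?

Let us stand at the reactant end of the path, before any bond has started to change, and write the step down as drawn: `COc1ccc([C:8]2=[CH:7][CH2:1][S:5](=O)(=O)[C@H:3]2C)cc1>>COc1ccc(/[C:8]([CH:7]=[CH2:1])=[CH:3]/C)cc1.O=[S:5]=O`. The step drawn here, read from left to right, is a cheletropic loss of sulfur dioxide from a 3-sulfolene to a diene.

Now read the reactant atom by atom. It holds a five-membered ring of four carbons and one sulfur, running C8, C7, C1, S5, C3 and back to C8. S5 carries two oxygens, each joined to it by a double bond, and those oxygens stay on S5 through the whole step. C1 is a methylene carbon with two hydrogens, bonded to S5 on one side and to C7 on the other. C7 bears one hydrogen and is joined to C8 by a double bond. C8 carries a para-methoxyphenyl group outside the ring. C3 is a stereocentre: it bears a methyl group and one hydrogen, and it is bonded to S5 and to C8. So S5 has two different carbon neighbours, the unsubstituted methylene C1 and the methyl-bearing C3, and C3 stands right next to the aryl-bearing C8.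

Next, the bonds. Two bonds break, C1-S5 and C3-S5, and both of them end at the same sulfur. No new pair of atoms becomes bonded. The three remaining changes happen within the carbon chain that is already there: C1-C7 rises to a double bond, C8-C3 rises to a double bond, and C7-C8 drops to a single bond.

Two molecules stand at the product end. S5 leaves with its two oxygens as sulfur dioxide, `O=S=O`. The four carbons of the ring stay connected as an open chain, the diene `[CH2:1]=[CH:7]/[C:8](=[CH:3]\C)c1ccc(OC)cc1`. In it, C1 is a terminal methylene, C7 keeps its hydrogen, C8 keeps the para-methoxyphenyl group, and C3 keeps its methyl group and its hydrogen at the other end of the diene.

Energies are electronic, at B3LYP-D3(BJ)/def2-SVP in the gas phase, counted from the minimum at the reactant end of the path; how far a bond has come means the share made of its change in Wiberg bond order between the path's two ends. This step's barrier is 23.1 kcal/mol and its reaction energy +3.5 kcal/mol. The saddle point in numbers: C1-S5 2.48 Å (bond order 0.27) and C3-S5 2.17 Å (bond order 0.43). The 408 steps of its class, computed alike, have a median of 54% for how far the two breaking bonds have come at the saddle point, and eight of ten lie between 50% and 58%; here it is 54% on the mean: this step lies inside that span. Cut in two at their median reaction energy, +1.1 kcal/mol, these steps stand so: the half with the lower reaction energies has its saddle points at a median of 54%, the other half at 55%: within a point of each other: in this class the two halves do not part; this step is of the half with the higher reaction energies. Its class beside two others computed alike, in the order of their median reaction energies; each gives that median and the median of how far the bonds have come at the saddle points: 165 steps of the kind a Curtius rearrangement: -47.7 kcal/mol, 35%; 209 steps of the kind a four-electron ring opening of a 2H-oxete: -27.6 kcal/mol, 48%; this step's own class, 408 steps: +1.1 kcal/mol, 54%. Eight of ten or more of the steps of this step's class keep within 4 points of its median; allow for as much on a next step of the class. On the same geometries the more reliable ωB97M-V/def2-TZVP gives this step a barrier of 37.6 kcal/mol and a reaction energy of +15.8 kcal/mol. At ωB97M-V/def2-TZVP the median reaction energy for this step's class would be about +14 kcal/mol in place of +1.1 kcal/mol. At ωB97M-V/def2-TZVP the median reaction energy for the Curtius rearrangement would be about -56 kcal/mol in place of -47.7 kcal/mol.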